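Which bonds have to be made and broken here? Read them off the reaction as drawn: `C[C:3]#[N+:2][O-:6].C/[N:4]=[CH:7]/CC(F)F>>C[C:3]1=[N:2][O:6][C@H:7](CC(F)F)[N:4]1C`. The step drawn here, read from left to right, is a 1,3-dipolar cycloaddition of a nitrile oxide to an imine.

Two bonds have to be made, C3-N4 and O6-C7. And what has to break? As drawn, no two atoms part company. C3-N2 drops to a double bond, and N4-C7 drops to a single bond. N2-O6 is drawn as a single bond on both sides of the arrow.

What does each molecule bring? The nitrile oxide is a small molecule: a methyl group on C3, a triple bond from C3 to N2, and O6 bound to N2. N2 carries a formal plus charge and O6 a formal minus charge. C3 and O6 are the two ends of this three-atom chain, and each of them takes up a new bond. The imine has a methyl group on N4, and N4 is double-bonded to C7. C7 bears one hydrogen and a side chain: a methylene group joined to a carbon with two fluorines and one hydrogen.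

Which atom meets which? The labels tell you: C3 meets N4, and O6 meets C7. At the saddle point the reacting atoms form a ring of five atoms.

And what is new in the product? It has a five-membered ring, closed by C3-N4 and O6-C7. C3 now bears N4 beside its methyl group, C7 now bears O6 and is drawn as a stereocentre, and the formal charges are gone.

Counted from the separated molecules: electronic energies, gas phase, geometries from B3LYP-D3(BJ)/def2-SVP throughout. At B3LYP-D3(BJ)/def2-SVP this step's barrier is 5.4 kcal/mol, at B3LYP-D3(BJ)/def2-TZVP 8.8 kcal/mol: a move by +3.4 kcal/mol. In its class, 50 steps computed alike, the same change comes to +3.1 kcal/mol in the median and to between +2.0 kcal/mol and +4.2 kcal/mol in eight of ten: this step lies inside that span. The barrier at B3LYP-D3(BJ)/def2-SVP with the class's median added came within 1.1 kcal/mol of the barrier at B3LYP-D3(BJ)/def2-TZVP in eight of ten or more of these steps: allow for as much on a next step of the class. For this step too the sum came within the allowance: 8.5 kcal/mol, 0.3 kcal/mol from its barrier at B3LYP-D3(BJ)/def2-TZVP; with nothing added the two barriers lie 3.4 kcal/mol apart; this step is itself among the 50 steps counted.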